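`COC(=O)C[N:8]=[N+:9]=[N-:4].O=C[CH:1]=[CH2:5]`

Five atoms make up the ring in which the bonds change: N8, N9 and N4 of the azide, C5 and C1 of the alkene. Draw that ring out and keep it in view. The step as drawn: `COC(=O)C[N:8]=[N+:9]=[N-:4].O=C[CH:1]=[CH2:5]>>COC(=O)C[N:8]1[N:9]=[N:4][CH2:5][C@H:1]1C=O`. The step drawn here, read from left to right, is a 1,3-dipolar cycloaddition of an azide to an alkene.

In the azide `COC(=O)C[N:8]=[N+:9]=[N-:4]` the three nitrogens run in a chain. N8 is the inner one and carries the methylene group that leads on to the methyl ester; N9 in the middle bears the formal positive charge; N4 at the terminus bears the formal negative charge. In the alkene `O=C[CH:1]=[CH2:5]` C1 and C5 share the double bond. C1 carries the aldehyde group, and C5 is the methylene end. The drawn product is `COC(=O)C[N:8]1[N:9]=[N:4][CH2:5][C@H:1]1C=O`. Its ring has five members, in the sequence N8, N9, N4, C5, C1, with the ester-bearing chain on N8 and the aldehyde group on C1. Two bonds form, N8-C1 and N4-C5. N8-N9 drops to a single bond. C1-C5 drops to a single bond. C1 is a stereocentre in the drawn product, bonded to N8, C5, the aldehyde carbon and a hydrogen.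

Two conventions for these notes. Here the level is B3LYP-D3(BJ)/def2-SVP in the gas phase, energies are told in electronic energy and a barrier is measured from the complex of the two partners, save where something else is named. Also, by bond order is meant the Wiberg bond order in the IAO basis, by charge the IAO charge.

The atoms to watch are N8, C1, N4 and C5: 4% of the way along the stretch of the path in which the bonds change, the electronic energy at B3LYP-D3(BJ)/def2-SVP in the gas phase lies 7.1 kcal/mol above the complex of the two partners; N8-C1 measures 2.54 Å (bond order 0.06), N4-C5 measures 2.54 Å (0.08).

Where does the transition state lie? The transition state comes at 48% of the stretch of the path in which the bonds change. The transition state is s-trans: the non-reacting carbonyl group on C1 has its oxygen on the side of its bond to C1 away from the double bond C1-C5.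

How high does it stand? The calculation gives a barrier of 17.2 kcal/mol at B3LYP-D3(BJ)/def2-SVP in the gas phase, in electronic energy, above the complex of the two partners. Beside it stands a barrier of 20.9 kcal/mol at ωB97M-V/def2-TZVP//B3LYP-D3(BJ)/def2-SVP in the gas phase, in electronic energy, above the complex of the two partners.

How far in bond order have the two forming bonds come there? At the transition state the two forming bonds stand, on average, at 38% of their change in bond order; under 40% counts as early and over 60% as late, so it is early; the per cent of the stretch measures something else, the place on the way. Along the path the bonds change in one stage.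

Back to N8, C1, N4 and C5 once more: 77% of the way along the stretch of the path in which the bonds change, the electronic energy at B3LYP-D3(BJ)/def2-SVP in the gas phase lies 5.8 kcal/mol above the complex of the two partners; N8-C1 measures 1.86 Å (bond order 0.66), N4-C5 measures 1.70 Å (0.82). The point at 77% of that stretch is not the path's end: its energy stands 22.6 kcal/mol above the minimum at the product end of the path. Next comes a -16.8 kcal/mol reaction energy at B3LYP-D3(BJ)/def2-SVP in the gas phase, in electronic energy, between the minima at the two ends of the path.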